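`CC(C)(C)[C:9]#[N+:6][N-:10]/[CH:2]=[C:1](/C)[CH3:8]`

The nitrile carbon C9 carries a tert-butyl group and is bonded to N6, which is bonded in turn to N10. N10 holds the vinyl group through C2. The far vinyl carbon C1 carries two methyl groups, and one of these is C8, the carbon that bears H8. In the reactant, C9 has no hydrogen on it. The step is drawn as `CC(C)(C)[C:9]#[N+:6][N-:10]/[CH:2]=[C:1](/C)[CH3:8]>>CC(C)(C)/[CH:9]=[N:6]/[N:10]=[CH:2]\[C:1](C)=[CH2:8]`.

The step drawn here, read from left to right, is a [1,6] shift of hydrogen from a methyl group, cis to the dipole on the far carbon of the vinyl group, to the nitrile carbon of an N-vinyl nitrile imine, giving an azine. This shift is one of two rival steps of this nitrile imine, and this record does not show it to beat the other, ring closure to a 4H-pyrazole.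

In the drawing, the H8-C8 bond breaks and H8-C9 is the new bond. C8-C1 rises to a double bond, C1-C2 drops to a single bond, C2-N10 rises to a double bond, and N6-C9 drops from a triple to a double bond. The saddle point of this shift and the minima on both sides were optimised at B3LYP-D3(BJ)/def2-SVP, and each other level discussed here is a single point on those structures. How high is the barrier at each level? And how far does each value lie from the one at the level of the optimisation?

For what comes next, unless something else is named, an energy here is an electronic energy at B3LYP-D3(BJ)/def2-SVP in the gas phase and a barrier is counted from the reactant at its lowest located minimum. The calculation places the saddle point at a barrier of 24.8 kcal/mol at B3LYP-D3(BJ)/def2-SVP in the gas phase, in electronic energy, above the reactant at its lowest located minimum. The first single point on these structures yields a barrier of 24.1 kcal/mol at B3LYP-D3(BJ)/6-31G(d)//B3LYP-D3(BJ)/def2-SVP in the gas phase, in electronic energy, above the reactant at its lowest located minimum. The remaining single point yields a barrier of 27.7 kcal/mol at B3LYP/6-31G(d)//B3LYP-D3(BJ)/def2-SVP in the gas phase, in electronic energy, above the reactant at its lowest located minimum.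

Now the other end of the path, the azine `C=C(C)/C=N\N=C\C(C)(C)C`, taken against the nitrile imine `CC(C)=C[N-][N+]#CC(C)(C)C`. Here the optimised structures give a -18.7 kcal/mol reaction energy at B3LYP-D3(BJ)/def2-SVP in the gas phase, in electronic energy, between the reactant and the product, each at its lowest located minimum. The first single point on the two minima yields a -20.6 kcal/mol reaction energy at B3LYP-D3(BJ)/6-31G(d)//B3LYP-D3(BJ)/def2-SVP in the gas phase, in electronic energy, between the reactant and the product, each at its lowest located minimum. The remaining single point yields a -18.0 kcal/mol reaction energy at B3LYP/6-31G(d)//B3LYP-D3(BJ)/def2-SVP in the gas phase, in electronic energy, between the reactant and the product, each at its lowest located minimum.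

What separates each single-point barrier from the barrier at the level of the optimisation? Taking the levels in the same order, going from B3LYP-D3(BJ)/def2-SVP to B3LYP-D3(BJ)/6-31G(d)//B3LYP-D3(BJ)/def2-SVP, in electronic energy in the gas phase, moves the barrier, counted from the reactant at its lowest located minimum, by 0.7 kcal/mol: the two values count as about the same. For the remaining level, going from B3LYP-D3(BJ)/def2-SVP to B3LYP/6-31G(d)//B3LYP-D3(BJ)/def2-SVP, in electronic energy in the gas phase, raises the barrier, counted from the reactant at its lowest located minimum, by 2.9 kcal/mol.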